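Start with the groups on the reacting atoms, as you can read them off this drawing: `COc1ccc([C:4](=[O:9])/[CH:1]=[C:3](/C)[O:8][CH:5]=O)cc1>>COc1ccc(/[C:4]([O:9][CH:5]=O)=[CH:1]/[C:3](C)=[O:8])cc1`. What sits at C4 on the left? A benzene ring with a methoxy group para to C4, and O9 as a doubly bonded oxygen: C4 is a ketone carbon. Next to it stands C1, which bears one hydrogen and is joined by a double bond to C3. What does C3 carry? A methyl group and O8, an oxygen with two single bonds. O8 is bonded in turn to C5, and C5 bears one hydrogen and a doubly bonded oxygen: C5 is the carbon of a formyl group. The molecule on the left is a ketone at one end and a formate ester of an enol at the other.

As drawn, from left to right, this step is a 1,5-shift of an acyl group between the two oxygens of an enol ester of a 1,3-dicarbonyl compound.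

Which bonds change? Read across the arrow and you find one bond that forms, O9-C5, and one that breaks, O8-C5. The formyl group has moved from O8 to O9. Which atom travels, then? C5, and it keeps its hydrogen and its doubly bonded oxygen on both sides of the arrow. Between the two oxygens lies a chain of five atoms, from O8 through C3, C1 and C4 to O9, and along that chain four bonds change their order as drawn. C4-C1 rises to a double bond. C1-C3 drops to a single bond. C3-O8 rises to a double bond. O9-C4 drops to a single bond.

What stands on the right? C4 keeps its methoxy-bearing benzene ring, and now it also bears O9, which carries the formyl group. C1 keeps its one hydrogen and is doubly bonded to C4. C3 keeps its methyl group and is now a ketone carbon, with O8 as its doubly bonded oxygen. So both sides of the arrow are formate esters of an enol with a ketone at the other end of the chain. How do they differ? On the left the carbon bearing the ester oxygen carries the methyl group, and on the right it carries the benzene ring.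

Counted from the minimum at the reactant end of the path, the energies are electronic, at B3LYP-D3(BJ)/def2-SVP in the gas phase; how far a bond has come is measured by the share made of its change in Wiberg bond order from end to end of the path. 9.9 kcal/mol is the barrier, +0.3 kcal/mol the reaction energy. The saddle point in numbers: O9-C5 1.66 Å (bond order 0.55) and O8-C5 1.67 Å (bond order 0.54). The 73 steps of its class, computed alike, have a median of 50% for how far the two forming and breaking bonds have come at the saddle point, and eight of ten lie between 49% and 51%; here it is 51% on the mean: this step lies at the upper edge of that span, within a point of its end. Cut in two at their median reaction energy, +0.3 kcal/mol, these steps stand so: the half with the lower reaction energies has its saddle points at a median of 50%, the other half at 51%: within a point of each other: in this class the two halves do not part; this step is of the half with the lower reaction energies. Three classes computed alike, in the order of their median reaction energies, each with that median and with the median of how far the bonds have come at its saddle points: a 1,3-dipolar cycloaddition of a nitrile sulfide to an alkene, 410 steps: -33.6 kcal/mol, 27%; a cycloreversion of a primary ozonide to a carbonyl oxide and a carbonyl compound, 32 steps: -10.1 kcal/mol, 54%; this step's class, 73 steps: +0.3 kcal/mol, 50%. Eight of ten or more of the steps of this step's class keep within one point of its median; allow for as much on a next step of the class. At the more reliable ωB97M-V/def2-TZVP the median reaction energy for the 1,3-dipolar cycloaddition of a nitrile sulfide to an alkene would be about -44 kcal/mol in place of -33.6 kcal/mol.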